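What stands at the reacting atoms of the step `CC(C)(C)O[C@H:8]1[CH:4]=[CH:2][C:5]1=O>>CC(C)(C)O/[CH:8]=[CH:4]\[CH:2]=[C:5]=O`, and which bonds change between them? The step drawn here, read from left to right, is an electrocyclic ring opening of a cyclobutenone to a vinylketene. C8 carries a tert-butoxy group through its oxygen, along with one hydrogen, and it is drawn as a stereocentre. The neighbours of C8 in the four-membered ring are C4 and C5, and C5 is the carbonyl carbon. C4 and C2 each carry one hydrogen and share the double bond of the reactant. The single bond C5-C8 breaks, which opens the ring. C4-C8 rises to a double bond, and C2-C4 drops to a single bond. C5-C2 rises to a double bond. In the product, C5 has double bonds to C2 and to its oxygen, and this is the ketene end of an open chain. The tert-butoxy group stands at the other end of that chain, on C8, which is no longer a stereocentre. The drawing places the tert-butoxy oxygen and C2 on the same side of C4-C8. The barriers told here are electronic energies, all at B3LYP-D3(BJ)/def2-SVP; nothing was optimised in a solvent model: the gas-phase geometries are kept, and the energy in such a model is computed on them as they are; every barrier is taken from the reactant at its lowest located minimum. This step's barrier is 34.3 kcal/mol in the gas phase and 35.0 kcal/mol in a conductor-like polarizable continuum model of acetonitrile; the shift with the change of medium is +0.7 kcal/mol. Among the steps counted for the class, 919 in all, the barrier shifts by a median of +1.4 kcal/mol, in eight of ten steps by +0.4 kcal/mol to +2.1 kcal/mol; this step is one of the counted; it lies within that span. Where a further step of this class comes in, the barrier in the gas phase plus 1.4 kcal/mol serves as the estimate of the one in the conductor-like model of acetonitrile, plus or minus 1.0 kcal/mol, the span's greatest distance from the median; the margin speaks of the shift alone and leaves open whether the continuum model is right; the margin of this class is larger than half of its median shift (1.0 kcal/mol against 1.4 kcal/mol): in eight of ten counted steps the barrier shifts the same way, by +0.4 kcal/mol at one end and +2.1 kcal/mol at the other. For the step at hand, 34.3 kcal/mol plus 1.4 kcal/mol gives 35.7 kcal/mol; in the conductor-like model of acetonitrile the calculation finds 35.0 kcal/mol; the gap, 0.7 kcal/mol, lies inside the margin; with nothing added the gap would be the same, 0.7 kcal/mol.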